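`[H]/N=C1\OC[C@@H:6]1[OH:7]`

A ring of four reacting atoms, H6, C6, O7 and H7, stands at the saddle point of this step: `[H]/N=C1\OC[C@@H:6]1[OH:7]>>[H][H].[H]/N=C1\OC[C:6]1=[O:7]`. A hydrogen-hydrogen bond forms, a carbon-hydrogen bond breaks, a hydrogen-oxygen bond breaks and a carbon-oxygen single bond becomes a double bond: this pattern the step shares with the other members of its class, steps that start from one molecule, all from two public data sets, all recomputed at one level. For the class it counts which bonds change and which of them share an atom, nothing else in the molecule; no member has more than 9 non-hydrogen atoms. The reactant `[H]/N=C1\OC[C@@H:6]1[OH:7]` is a single molecule built on a four-membered ring of three carbon atoms and one oxygen atom. One ring carbon carries an exocyclic double bond to a nitrogen atom that bears one hydrogen, and this carbon is bonded to the ring oxygen and to C6. The ring oxygen is bonded in turn to a methylene carbon, which closes the ring at C6. C6 is a stereocentre with four different neighbours: the carbon that carries the nitrogen, the methylene carbon, H6 and O7. O7 is the oxygen of a hydroxyl group and bears H7, which places H6 and H7 on neighbouring atoms. The new H7-H6 bond joins these two hydrogens into a hydrogen molecule, `[H][H]`. C6-H6 and O7-H7 break in the same step, and O7-C6 rises to a double bond. The other product, `[H]/N=C1\OC[C:6]1=[O:7]`, has a carbonyl group at C6: C6 bears no hydrogen, O7 is a terminal oxygen, and the stereocentre is gone. Both barriers count from the minimum at the reactant end of the path, at B3LYP-D3(BJ)/def2-SVP, with geometries and harmonic frequencies of that level, as an ideal gas at 298.15 K and 1 atm; in this class one molecule passes through the saddle point. The Gibbs free energy of activation is the electronic barrier plus the changes in zero-point energy and thermal enthalpy, plus the entropy term, which is minus the temperature times the change in entropy. This step's barrier goes from 92.5 kcal/mol in electronic energy to 86.6 kcal/mol in free energy: by -5.9 kcal/mol. The class is counted over 102 steps: their median correction is -5.9 kcal/mol, and four in five of them fall between -6.9 kcal/mol and -5.4 kcal/mol; the step told here lies inside that range. The rule to carry over: electronic barrier less 5.9 kcal/mol gives the barrier in free energy, within 1.0 kcal/mol for at least four in five counted steps. Checked on this step itself: 86.6 kcal/mol from the rule, 86.6 kcal/mol from the calculation, a distance of 0.0 kcal/mol, inside the margin.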